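`C/C(N)=C(/C)[N:4]=[C:9]=O.[H][H]`

Four atoms make the ring in which everything happens at the saddle point: N4, C9, Ha and Hb. I start there. The two molecules are `C/C(N)=C(/C)[N:4]=[C:9]=O` and `[H][H]`. The product is `C/C(N)=C(/C)[NH:4][CH:9]=O`.

I read the bonds off the drawings. N4 and C9 are joined by a double bond in the isocyanate group. C9 also carries a double bond to oxygen. The oxygen stays outside the ring of reacting atoms. Hb and Ha are joined to each other and to nothing else.

What must change? Hb-Ha breaks. N4-Hb forms. C9-Ha forms. N4-C9 drops to a single bond. That gives a formamide nitrogen bearing Hb and a formyl carbon bearing Ha. The rest of the chain, with its amino group and its two methyl groups, is drawn alike on both sides of the arrow.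

I commit to that picture and turn to the energy. I need a convention, and I fix it now: the level is B3LYP-D3(BJ)/def2-SVP in the gas phase and the energies are given in electronic energy, unless something else is named; a barrier is counted from the separated molecules. The saddle point and the minima on both sides were optimised there. Every other level is a single point on those structures.

What is open? How high is the barrier? What does each of the other levels do to it? What is the share of the dispersion term?

I take the shifts before the barriers. I begin with the dispersion term: at B3LYP-D3(BJ)/def2-SVP, in electronic energy, the D3(BJ) dispersion term lowers the barrier, counted from the separated molecules, by 2.7 kcal/mol. Next I change level and keep the structures. The calculation finds that, set against B3LYP-D3(BJ)/def2-SVP, M06-2X/def2-TZVP//B3LYP-D3(BJ)/def2-SVP raises the barrier, counted from the separated molecules, by 5.0 kcal/mol, both in electronic energy in the gas phase. Then the remaining level: set against B3LYP-D3(BJ)/def2-SVP, ωB97M-V/def2-TZVP//B3LYP-D3(BJ)/def2-SVP raises the barrier, counted from the separated molecules, by 1.9 kcal/mol, both in electronic energy in the gas phase.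

Now the barriers themselves. For this addition across N4 and C9, keeping the structures of the saddle point and of the minima on both sides as B3LYP-D3(BJ)/def2-SVP gave them, the barrier in electronic energy above the separated molecules in the gas phase is 57.4 kcal/mol at B3LYP-D3(BJ)/def2-SVP, 60.1 kcal/mol at B3LYP/def2-SVP, 62.3 kcal/mol at M06-2X/def2-TZVP and 59.2 kcal/mol at ωB97M-V/def2-TZVP.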